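Read as drawn, the reaction is `CC(=O)c1ccc(-[c:7]2[n:2][n:1][n:5](C)[n:6]2)o1>>CC(=O)c1ccc([C:7]#[N+:6][N-:5]C)o1.[N:2]#[N:1]`. A methyl group sits on N5, and C7 carries a furan ring, attached through a furan carbon next to the ring oxygen. The furan carbon on the other side of that oxygen bears an acetyl group, and the two remaining furan carbons each carry a hydrogen atom. N1, N2 and N6 carry no substituent. The reactant is a tetrazole, a five-membered ring of one carbon and four nitrogen atoms, joined by a single bond to the five-membered furan ring, which holds four carbons and one oxygen. Within the tetrazole, the neighbours of N5 are N1 and N6, the neighbours of C7 are N2 and N6, and N1 and N2 are bonded to each other. The bonds C7-N2 and N5-N1 break, which opens the ring and sets N1 and N2 free as a molecule of dinitrogen, drawn with a triple bond. In the organic product, an open chain replaces the ring: C7 and N6 are joined by a triple bond, N6 carries a formal positive charge and N5 a formal negative charge. Of this reaction's class 48 reactions are computed by us and summarised on a card (the numbers of one class's reactions, counted together); each is, as drawn, a loss of dinitrogen from a 2-substituted tetrazole to a nitrile imine; without exception they start from a 2-methyltetrazole whose position 5 bears a furan-2-yl ring with a group at its own position 5. Energies are electronic energies at ωB97M-V/def2-TZVP//B3LYP-D3(BJ)/def2-SVP in the gas phase; a barrier counts from the minimum at the reactant end of the path. The card's median barrier is 51.4 kcal/mol, and eight of ten of its barriers lie between 50.6 kcal/mol and 52.1 kcal/mol. Estimating each member by the median of all the others gives a mean absolute error of 0.5 kcal/mol, and 100% of the members come out within two kcal/mol. Left out in its turn, this reaction is given 51.4 kcal/mol. This reaction's barrier from the calculation itself is 52.3 kcal/mol. The range of eight in ten of the card's barriers has this one over its upper end. The estimate came out 0.9 kcal/mol too low, a miss larger than the card's mean error of 0.5 kcal/mol. At the saddle point, C7-N2: between 1.80 Å and 1.81 Å in eight of ten of the card's reactions, 1.81 Å by the card's estimate, 1.82 Å in the calculation; N5-N1: between 2.07 Å and 2.13 Å in eight of ten of the card's reactions, 2.10 Å by the card's estimate, 2.14 Å in the calculation.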